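`[CH2:5]=[CH:2][CH:8]=[CH2:9].Brc1ccc(C[CH:4]=[O:7])cc1`

Both reactions share one aldehyde, `[O:7]=[CH:4]Cc1ccc(Br)cc1`, and both close a ring of six atoms: the carbonyl carbon C4 and the oxygen O7 add across the two ends of a four-carbon chain. C4 bears the same side chain with its bromophenyl ring in each case, and C5 is a methylene end in both partners. With the diene `C=CC=C`, the hydrogen member runs as `[CH2:5]=[CH:2][CH:8]=[CH2:9].Brc1ccc(C[CH:4]=[O:7])cc1>>Brc1ccc(C[C@H:4]2[CH2:5][CH:2]=[CH:8][CH2:9][O:7]2)cc1`. Two bonds form, C5-C4 and C9-O7. C4-O7 drops to a single bond, as do C5-C2 and C8-C9, while C2-C8 rises to a double bond.

The one change lies at C9. In the nitro member the partner is `C=C/C=C/[N+](=O)[O-]`, where a nitro group replaces a hydrogen on that atom, and the reaction runs as `O=[N+]([O-])/[CH:9]=[CH:8]/[CH:2]=[CH2:5].Brc1ccc(C[CH:4]=[O:7])cc1>>O=[N+]([O-])[C@H:9]1[CH:8]=[CH:2][CH2:5][C@H:4](Cc2ccc(Br)cc2)[O:7]1`. The group therefore sits directly on a reacting atom, one that gains a bond. In the product, C9 carries the nitro group and is bonded to the ring oxygen O7. The other new bond, C5-C4, lies at the opposite end of the chain, three bonds away from C9.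

What does this replacement do to the barrier? Does it alter the progress of the bond closing on C9, or that of the bond closing at C5? Where does each step end?

The setting, unless another is named: electronic energy, ωB97M-V/def2-TZVP//B3LYP-D3(BJ)/def2-SVP, the gas phase, with a barrier measured from the separated molecules. In the calculation, from the hydrogen member to the nitro member the barrier in electronic energy above the separated molecules at ωB97M-V/def2-TZVP//B3LYP-D3(BJ)/def2-SVP in the gas phase goes up by 1.4 kcal/mol, from 24.4 kcal/mol to 25.8 kcal/mol.

Now to each member's transition state, one bond at a time. The bond to ask about next is C9-O7, which closes on the atom that carries the change. How far has it come in each member? Then comes C5-C4 at the opposite end of the chain: how far has that bond come, and how evenly do the two change? By bond order is meant the Wiberg bond order in the IAO basis, at B3LYP-D3(BJ)/def2-SVP. The two members are about the same in the mean share of their change in bond order that the two forming bonds have made, the share of its change in bond order that C5-C4 has made, the share of its change in bond order that C9-O7 has made and the synchronicity, all at the transition state.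

Along the path, the transition state is central in both members.

The step ends in the six-membered ring in both members, and here the two products can be set side by side: the reaction energy in electronic energy between the separate, relaxed molecules of the two sides at ωB97M-V/def2-TZVP//B3LYP-D3(BJ)/def2-SVP in the gas phase for the nitro member, -33.0 kcal/mol, is lower than that for the hydrogen member, -28.8 kcal/mol.

Barriers also come from the method that supplied the geometries, where the barrier in electronic energy above the separated molecules at B3LYP-D3(BJ)/def2-SVP in the gas phase for the hydrogen member, 18.5 kcal/mol, is lower than that for the nitro member, 19.9 kcal/mol.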